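`CC(C)(C)[C:9](=[O:8])[N-:4][N+:7]#[C:5]c1ccc(Br)cc1`

How do I read this step from its structures alone, and what can I carry from it to a further step of its kind?

Start with what is attached to the reacting atoms. A tert-butyl group sits on the carbonyl carbon C9, and a para-bromophenyl group sits on C5. The step is drawn as `CC(C)(C)[C:9](=[O:8])[N-:4][N+:7]#[C:5]c1ccc(Br)cc1>>CC(C)(C)[c:9]1[o:8][c:5](-c2ccc(Br)cc2)[n:7][n:4]1`. The step drawn here, read from left to right, is a ring closure of an N-acyl nitrile imine to a 1,3,4-oxadiazole.

Take the left side atom by atom. The reactant is an open chain carrying two formal charges, the negative one on N4 and the positive one on N7. C9 is double-bonded to O8 and singly bonded to N4, N4 is singly bonded to N7, and N7 is triple-bonded to C5. O8 stands at the end of the chain with C9 as its one neighbour, and C5 has two neighbours, N7 and the aryl group.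

Now the right side. The product is a neutral five-membered ring whose atoms, in order, are C9, O8, C5, N7 and N4. The new bond is C5-O8, and it closes the ring. As drawn, no bond is gone: the other changes are changes of bond order. C9-O8 drops to a single bond. N4-C9 rises to a double bond. C5-N7 drops from a triple to a double bond. C5 now has three neighbours, and O8 has two. Neither nitrogen carries a formal charge on this side.

By reaction energy is meant the difference between the reactant and the product, each at its lowest located minimum; electronic energies in the gas phase are used throughout; one set of geometries, optimised at B3LYP-D3(BJ)/def2-SVP, serves both levels. At B3LYP-D3(BJ)/def2-SVP this step's reaction energy is -33.1 kcal/mol; at ωB97M-V/def2-TZVP it is -43.0 kcal/mol: the reaction energy shifts by -9.9 kcal/mol. Over 134 counted steps of this class, the shift has its median at -8.9 kcal/mol; -9.7 kcal/mol to -8.1 kcal/mol holds eight of ten; not among those counted, this step lies under that span. On a further step of the class, take 8.9 kcal/mol off the value at B3LYP-D3(BJ)/def2-SVP, and the result estimates that step's reaction energy at ωB97M-V/def2-TZVP, give or take 0.8 kcal/mol, as far as that span reaches from the median; the margin tells how well the one level can stand in for the other in this class, not how accurate either is. This step by the rule: -33.1 kcal/mol less 8.9 kcal/mol comes to -42.0 kcal/mol, against -43.0 kcal/mol at ωB97M-V/def2-TZVP; the difference, 1.0 kcal/mol, is outside the margin; taken over unchanged, the value at B3LYP-D3(BJ)/def2-SVP would lie 9.9 kcal/mol from the one at ωB97M-V/def2-TZVP.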